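`N#CC[C:8]([O:3][CH2:9][C:4]#[CH:2])=[CH2:6]`

Start with the ring of six reacting atoms in which the bonds change, C6, C8, O3, C9, C4 and C2, and with the reaction as drawn: `N#CC[C:8]([O:3][CH2:9][C:4]#[CH:2])=[CH2:6]>>N#CC[C:8](=[O:3])[CH2:6][CH:2]=[C:4]=[CH2:9]`. The step drawn here, read from left to right, is a propargyl Claisen-type [3,3]-sigmatropic rearrangement to an allene. What do you have on the left? You have an open-chain enol ether with a terminal alkyne, `[CH:2]#[C:4][CH2:9][O:3][C:8](=[CH2:6])CC#N`. And on the right? You have a ketone carrying a terminal allene, `[CH2:9]=[C:4]=[CH:2][CH2:6][C:8](=[O:3])CC#N`. Which bond is new? It is C6-C2, which joins the methylene end of the enol ether to the terminal carbon of the alkyne. Which bond is gone? It is O3-C9, the link between the oxygen and the propargylic methylene. Around the ring, C8-O3 rises to a double bond, C6-C8 drops to a single bond, C9-C4 rises to a double bond, and C4-C2 drops to a double bond. What sits at the reacting atoms? C8 bears a cyanomethyl group, C6 and C9 carry two hydrogens each, and C2 carries one. A single level serves throughout, B3LYP-D3(BJ)/def2-SVP in the gas phase, for geometries and harmonic frequencies too; the class is one in which one molecule becomes another; both reaction energies are differences between the reactant and the product, each at its lowest located minimum, product side less reactant side. The electronic reaction energy of this step, -26.6 kcal/mol, becomes -27.1 kcal/mol with zero-point energy: the correction amounts to -0.5 kcal/mol. Zero-point energy is what vibrations hold even at absolute zero; the number of molecules stays the same, so no free motion is traded for vibration: the correction comes from vibrations that have grown stiffer or softer. Taking every class together, over 14,077 computed steps in which one molecule becomes another, none larger than 26 non-hydrogen atoms, the median correction is 0.0 kcal/mol, four in five from -0.9 kcal/mol to +1.8 kcal/mol; for a step whose class is not counted, that gives: the electronic reaction energy as it stands, margin 1.8 kcal/mol. For the 197 steps counted in this class alone the correction has a median of -0.9 kcal/mol and spans -1.2 kcal/mol to -0.3 kcal/mol in four cases of five; the step told here stands inside that range. For a further step of the class: take 0.9 kcal/mol off its electronic reaction energy to obtain the one with zero-point energy; margin 0.6 kcal/mol, that range's farthest reach from its median; a margin here is on the correction alone, not on the reaction energy's own accuracy. This step by the coarser rule: -26.6 kcal/mol unchanged, against -27.1 kcal/mol from the calculation, a gap of 0.5 kcal/mol, inside that rule's margin of 1.8 kcal/mol. The class's rule yields -26.6 kcal/mol less 0.9 kcal/mol, that is -27.5 kcal/mol, and leaves 0.4 kcal/mol to the computed -27.1 kcal/mol: inside the class's margin of 0.6 kcal/mol; of the two the class's rule lands nearer.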